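The bonds I look for in `O=[N+]([O-])[C@H:8]1[CH:4]=[N:5][CH2:7]1>>O=[N+]([O-])/[CH:8]=[CH:4]/[N:5]=[CH2:7]` are C8-C7, C8-C4, N5-C7 and C4-N5. C8-C7 breaks, and that is the one bond that has to go. C8-C4 rises to a double bond. N5-C7 rises to a double bond. C4-N5 drops to a single bond. No new pair of atoms gets joined: the four atoms of the ring stay linked as a chain, running C8, C4, N5, C7. The nitro group stands on C8 on both sides of the arrow, and C7 ends up as a methylene end on nitrogen. The step drawn here, read from left to right, is a four-electron ring opening of a 1-azetine.

What I want from a calculation on this step is a number for the cost of opening up that ring, and a sense of how far that number moves with the method. The saddle point and the minima on both sides were optimised at B3LYP-D3(BJ)/def2-SVP, and every other level here is a single point on those geometries. How far does the barrier shift at each of those levels? How high is it then? And what becomes of the reaction energy? For the numbers that come, the level is B3LYP-D3(BJ)/def2-SVP in the gas phase and the energies are given in electronic energy, unless something else is named; a barrier is counted from the reactant at its lowest located minimum.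

I take the shifts one level at a time, changing one thing at each turn of the list. Begin with a new functional on the same basis set: going from B3LYP-D3(BJ)/def2-SVP to PBE0-D3(BJ)/def2-SVP//B3LYP-D3(BJ)/def2-SVP, in electronic energy in the gas phase, raises the barrier, counted from the reactant at its lowest located minimum, by 3.1 kcal/mol. Now keep that functional and change the basis set: going from B3LYP-D3(BJ)/def2-SVP to PBE0-D3(BJ)/def2-TZVP//B3LYP-D3(BJ)/def2-SVP, in electronic energy in the gas phase, raises the barrier, counted from the reactant at its lowest located minimum, by 1.3 kcal/mol. Then keep that basis set and change the functional once more: going from B3LYP-D3(BJ)/def2-SVP to M06-2X/def2-TZVP//B3LYP-D3(BJ)/def2-SVP, in electronic energy in the gas phase, raises the barrier, counted from the reactant at its lowest located minimum, by 3.1 kcal/mol.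

Now the barriers themselves, in the same order, as the cost of breaking C8-C7. The geometry's own level starts the list with a barrier in electronic energy above the reactant at its lowest located minimum at B3LYP-D3(BJ)/def2-SVP in the gas phase that comes to 28.8 kcal/mol. Next on the list stands a barrier in electronic energy above the reactant at its lowest located minimum at PBE0-D3(BJ)/def2-SVP//B3LYP-D3(BJ)/def2-SVP in the gas phase that comes to 31.9 kcal/mol. The change of basis set brings a barrier in electronic energy above the reactant at its lowest located minimum at PBE0-D3(BJ)/def2-TZVP//B3LYP-D3(BJ)/def2-SVP in the gas phase that comes to 30.1 kcal/mol. The list closes with a barrier in electronic energy above the reactant at its lowest located minimum at M06-2X/def2-TZVP//B3LYP-D3(BJ)/def2-SVP in the gas phase that comes to 32.0 kcal/mol.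

The open chain against the ring is the remaining question, taken in the same order. For this pair of molecules the calculation gives a reaction energy in electronic energy between the separate, relaxed molecules of the two sides at B3LYP-D3(BJ)/def2-SVP in the gas phase that comes to -10.2 kcal/mol. The second entry is a reaction energy in electronic energy between the separate, relaxed molecules of the two sides at PBE0-D3(BJ)/def2-SVP//B3LYP-D3(BJ)/def2-SVP in the gas phase that comes to -4.8 kcal/mol. The third is a reaction energy in electronic energy between the separate, relaxed molecules of the two sides at PBE0-D3(BJ)/def2-TZVP//B3LYP-D3(BJ)/def2-SVP in the gas phase that comes to -5.9 kcal/mol. The fourth and final entry is a reaction energy in electronic energy between the separate, relaxed molecules of the two sides at M06-2X/def2-TZVP//B3LYP-D3(BJ)/def2-SVP in the gas phase that comes to -7.0 kcal/mol.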